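`[H]/[N:5]=[C:7](\N)[C:3]1(O)C[C:8]1=C.[H][H]`

Six reacting atoms make up the ring at the saddle point: Ha, Hb, N5, C7, C3 and C8, closing back on Ha. Worth redrawing this whenever I come back to it. The partners are the hydrogen molecule and `[H]/[N:5]=[C:7](\N)[C:3]1(O)C[C:8]1=C`. That second molecule has a three-membered carbon ring: C3 bears the hydroxyl group and C7, and C8 bears an exocyclic methylene. C7 carries an amino group and a double bond to N5. Going round the atoms of the step, two bonds break, Hb-Ha and C3-C8, and two form, C8-Ha and N5-Hb. C7-N5 drops to a single bond and C3-C7 rises to a double bond. The three-membered ring is gone in `C=CCC(O)=C(N)N`, an open chain with a terminal alkene at one end and the hydroxyl group and two amino groups on the new double bond at the other.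

The saddle point and the minima on both sides were optimised at B3LYP-D3(BJ)/def2-SVP in the gas phase; every other level here is a single point on those structures. Two things are open. How high is this step at the level of the optimisation? And how far does the number shift at each of the other levels?

Energies are given in electronic energy at B3LYP-D3(BJ)/def2-SVP in the gas phase, unless something else is named, and a barrier is counted from the separated molecules. The calculation finds a 34.9 kcal/mol barrier in electronic energy above the separated molecules at B3LYP-D3(BJ)/def2-SVP in the gas phase. Start the single points with the level that keeps the basis set of the optimisation. That single point comes to a 37.7 kcal/mol barrier in electronic energy above the separated molecules at B3LYP/def2-SVP//B3LYP-D3(BJ)/def2-SVP in the gas phase. Going from B3LYP-D3(BJ)/def2-SVP to B3LYP/def2-SVP//B3LYP-D3(BJ)/def2-SVP, in electronic energy in the gas phase, raises the barrier, counted from the separated molecules, by 2.8 kcal/mol. Both functional and basis set change at the next level. The single point there gives a 43.5 kcal/mol barrier in electronic energy above the separated molecules at M06-2X/def2-TZVP//B3LYP-D3(BJ)/def2-SVP in the gas phase. Going from B3LYP-D3(BJ)/def2-SVP to M06-2X/def2-TZVP//B3LYP-D3(BJ)/def2-SVP, in electronic energy in the gas phase, raises the barrier, counted from the separated molecules, by 8.6 kcal/mol.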